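Let us put `O=[C:7]1[CH2:2][CH:8]=[C:1](C2CCCC2)[CH2:3][O:6]1` on the board and read it slowly. It is a lactone with one six-membered ring. C7 carries the carbonyl oxygen and is bonded to the ring oxygen O6 and to the methylene C2. O6 leads on to a second methylene, C3, and C3 is bonded to C1. C1 carries the cyclopentyl group and is double-bonded to C8, and C8 closes the ring through C2.

What has to change on the way to `O=[C:7]=[O:6]` and the diene `[CH2:2]=[CH:8][C:1](=[CH2:3])C1CCCC1`? C2-C7 breaks and C3-O6 breaks. C2-C8 rises to a double bond, and so does C1-C3. C8-C1 drops to a single bond, while O6-C7 rises to a double bond and completes carbon dioxide.

What could we anticipate from the drawing alone? The forecaster pictured six electrons moving around the ring in one concerted step. The forecaster expected both breaking bonds to be stretched at the transition state, and it reasoned that the barrier should be set by that stretching. The forecaster reasoned that carbon dioxide and a conjugated diene would be stable products, and it expected the electronic energy to run downhill.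

Now we fix our terms: the level is ωB97M-V/def2-TZVP//B3LYP-D3(BJ)/def2-SVP in the gas phase and the energies are given in electronic energy, unless something else is named; a barrier is counted from the reactant at its lowest located minimum. For the climb to the saddle point, the calculation gives a barrier in electronic energy above the reactant at its lowest located minimum at ωB97M-V/def2-TZVP//B3LYP-D3(BJ)/def2-SVP in the gas phase that comes to 47.0 kcal/mol. The blind forecast of 40.0 kcal/mol for the barrier in electronic energy above the reactant at its lowest located minimum at ωB97M-V/def2-TZVP//B3LYP-D3(BJ)/def2-SVP in the gas phase was 7.0 kcal/mol too low. Across the arrow, between the two sides, the calculation finds a reaction energy of 3.2 kcal/mol in electronic energy between the separate, relaxed molecules of the two sides at ωB97M-V/def2-TZVP//B3LYP-D3(BJ)/def2-SVP in the gas phase. The blind forecast of -10.0 kcal/mol for the reaction energy in electronic energy between the separate, relaxed molecules of the two sides at ωB97M-V/def2-TZVP//B3LYP-D3(BJ)/def2-SVP in the gas phase was 13.2 kcal/mol too low.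

We stay with the same saddle point and change the kind of energy. Zero-point energy is the vibrational energy that a molecule keeps even in its lowest vibrational state. With that term included, we write down a barrier in electronic energy with zero-point energy above the reactant at its lowest located minimum at ωB97M-V/def2-TZVP//B3LYP-D3(BJ)/def2-SVP in the gas phase that comes to 44.4 kcal/mol. Enthalpy comes next, with a barrier in enthalpy above the reactant at its lowest located minimum at ωB97M-V/def2-TZVP//B3LYP-D3(BJ)/def2-SVP in the gas phase that comes to 44.6 kcal/mol. Then we reach free energy and a barrier in free energy (harmonic, 1 atm) above the reactant at its lowest located minimum at ωB97M-V/def2-TZVP//B3LYP-D3(BJ)/def2-SVP in the gas phase that comes to 44.4 kcal/mol. Going from electronic energy to free energy (harmonic, 1 atm) at B3LYP-D3(BJ)/def2-SVP in the gas phase lowers the barrier, counted from the reactant at its lowest located minimum, by 2.6 kcal/mol. Turning to the treatment of the low modes, we have a barrier in free energy (low modes after Grimme, 1 atm) above the reactant at its lowest located minimum at ωB97M-V/def2-TZVP//B3LYP-D3(BJ)/def2-SVP in the gas phase that comes to 44.4 kcal/mol. The standard state is the last entry in this column, and there we have a barrier in free energy (low modes after Grimme, 1 M) above the reactant at its lowest located minimum at ωB97M-V/def2-TZVP//B3LYP-D3(BJ)/def2-SVP in the gas phase that comes to 44.4 kcal/mol.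

One question remains on the board: where does the count begin? The minimum at the reactant end of the path is a starting point of its own, and from it we count a barrier in electronic energy above the minimum at the reactant end of the path at ωB97M-V/def2-TZVP//B3LYP-D3(BJ)/def2-SVP in the gas phase that comes to 46.5 kcal/mol.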